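Take the reaction as drawn, `Cl[B-:7](Cl)([CH2:9][CH:1]=[CH2:5])[N+:4](C1CC1)=[CH2:6]>>Cl[B:7](Cl)[N:4](C1CC1)[CH2:6][CH2:5][CH:1]=[CH2:9]`, and look at what sits on the reacting atoms. The step drawn here, read from left to right, is a transfer of the allyl group from boron to the imine carbon within the adduct of an allylborane with an imine, over a ring of six, giving an aminoborane. What does B7 carry? It carries two chlorines, the nitrogen N4 and the allyl group, which is bound through its methylene carbon C9; C1 is the inner carbon of that group, and C5 is its terminal methylene carbon, joined to C1 by the double bond. And the nitrogen? N4 bears a cyclopropyl group and a double bond to the methylene carbon C6. You will also see a formal negative charge on B7 and a formal positive charge on N4. Which bonds change? C9-B7 breaks, and C5-C6 forms as the new bond. C1-C9 rises to a double bond, C5-C1 drops to a single bond, and N4-C6 drops to a single bond. What is new in the product, `[CH2:9]=[CH:1][CH2:5][CH2:6][N:4]([B:7](Cl)Cl)C1CC1`? The allyl group now stands on C6 through C5, with C9 as the methylene carbon at the end of the chain. B7 now bears the two chlorines and N4, and both formal charges are gone. Barriers from the reactant at its lowest located minimum, in electronic energy, in the gas phase, on geometries optimised at B3LYP-D3(BJ)/def2-SVP. The transition state computed for this step is a boat. At B3LYP/def2-SVP this step's barrier is 15.7 kcal/mol, at B3LYP-D3(BJ)/def2-SVP 13.8 kcal/mol: a move by -1.9 kcal/mol. Computed alike, 192 steps of its class show a median move of -1.5 kcal/mol; eight of ten are found in the span from -2.7 kcal/mol to -0.6 kcal/mol: this step lies inside that span. For a next step computed alike, put the B3LYP-D3(BJ)/def2-SVP barrier at the B3LYP/def2-SVP barrier plus the class's median, allowance 1.2 kcal/mol: among the steps counted the allowance covered eight of ten or more. Taken as it is, this step's barrier at B3LYP/def2-SVP misses the one at B3LYP-D3(BJ)/def2-SVP by 1.9 kcal/mol; the class's median added gives a sum of 14.2 kcal/mol, 0.4 kcal/mol away: within the allowance. This step is itself among the 192 steps counted.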